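`Br[C:2]#[N+:3][O-:9].C[C:5](c1ncco1)=[S:7]>>C[C@:5]1(c2ncco2)[O:9][N:3]=[C:2](Br)[S:7]1`

`Br[C:2]#[N+:3][O-:9].C[C:5](C)=[S:7]>>C[C:5]1(C)[O:9][N:3]=[C:2](Br)[S:7]1`

The pair shown is made of two reactions of a single class: each time, from left to right as drawn, a 1,3-dipolar cycloaddition of a nitrile oxide to a thiocarbonyl group.

One group changes between the two reactions: the oxazol-2-yl group on C5 of the oxazol-2-yl member is a methyl group in the methyl member. In both members the left-hand side holds two molecules. One is the same nitrile oxide, with a bromine on C2, C2 triply bonded to N3, and N3 bonded to O9, carrying a formal plus charge on N3 and a formal minus charge on O9. The other is the thiocarbonyl compound, with C5 doubly bonded to S7. The right-hand side holds one molecule, a five-membered ring running C5, O9, N3, C2, S7 and back to C5, with no formal charges. Two new bonds stand there that the left-hand side lacks: C2-S7 and O9-C5. S7-C5 drops to a single bond, and C2-N3 is a double bond on the right-hand side. The changed group sits directly on C5, an atom whose bonds change, on both sides: on the left-hand side on the carbon of the thiocarbonyl group, on the right-hand side on the ring carbon bonded to O9 and S7.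

Which member has the lower, that is the more negative, reaction energy is said only for differences above 1.0 kcal/mol; for both members the reaction energy is taken between the separate, relaxed molecules of the two sides, right-hand side less left-hand side; the four reaction energies are electronic energies, computed for the gas phase; reactants and products keep the structures optimised at B3LYP-D3(BJ)/def2-SVP, at whichever level their energy is computed.

The oxazol-2-yl member's reaction energy at M06-2X/def2-TZVP amounts to -45.7 kcal/mol, the methyl member's to -51.1 kcal/mol; the two differ by 5.4 kcal/mol, with the methyl member the lower.

The oxazol-2-yl member has a reaction energy of -50.1 kcal/mol at ωB97M-V/def2-TZVP, the methyl member one of -54.4 kcal/mol: a difference of 4.3 kcal/mol, and the methyl member lies lower.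

Subtracting the oxazol-2-yl member's reaction energy from the methyl member's gives the energy of a formal exchange: the methyl member's reaction forwards, the oxazol-2-yl member's backwards.

Between M06-2X/def2-TZVP and ωB97M-V/def2-TZVP the shifts in reaction energy are -4.4 kcal/mol for the oxazol-2-yl member, -3.3 kcal/mol for the methyl member; that takes the difference from -5.4 kcal/mol to -4.3 kcal/mol: a change of 1.1 kcal/mol.

For 83 counted pairs from 59 reactions of the class, one reaction energy shifts by 3.0 kcal/mol and a pair's difference by 0.9 kcal/mol (median sizes); in eight pairs out of ten the difference changes by 1.2 kcal/mol at most; ranking is possible at M06-2X/def2-TZVP for 56 pairs: at ωB97M-V/def2-TZVP the ranking comes out the same in 53, opposite in none, too close to call in 3; the pairs counted for the class include this pair.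

For a pair of the class that was not counted, take the difference as it stands at M06-2X/def2-TZVP and use that value at ωB97M-V/def2-TZVP: eight pairs out of ten stay within 1.2 kcal/mol; in 53 of the 56 ranked pairs the lower member stays the same; for a single reaction energy the median shift is 3.0 kcal/mol: at least twice a difference's 0.9 kcal/mol; the accuracy of either level is not what these counts test.

Carried over unchanged, this pair's difference would be off by 1.1 kcal/mol, within the 1.2 kcal/mol allowed; the methyl member stays the lower member, at M06-2X/def2-TZVP and at ωB97M-V/def2-TZVP.

How often such an estimate holds was counted on some computed cases of the class; for further cases it may hold less often.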